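What do the two paths share? Begin with the drawing. The reactant is a five-membered ring that carries a ketone carbonyl, a ring double bond, a methyl group and a meta-nitrophenyl group. In labels it reads `C[C@@H:5]1[C:7](=[O:4])[CH2:1][CH:6]=[C:9]1c1cccc([N+](=O)[O-])c1`. C7 is the carbonyl carbon, joined to O4; C5 bears the methyl group; C9 bears the aryl ring; C1 is the ring methylene next to C6.

What has to happen? C7 and O4 must leave as `[C-:7]#[O+:4]`. Two bonds break, C5-C7 and C1-C7. C5-C9 rises to a double bond, C6-C1 rises to a double bond, C7-O4 rises to a triple bond, and C9-C6 drops to a single bond. The ring is gone, and an open-chain diene remains. One path written out in full is `C[C@@H:5]1[C:7](=[O:4])[CH2:1][CH:6]=[C:9]1c1cccc([N+](=O)[O-])c1>>C/[CH:5]=[C:9](\c1cccc([N+](=O)[O-])c1)[CH:6]=[CH2:1].[C-:7]#[O+:4]`.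

Where, then, is the fork? The list of changing bonds is identical on both paths, and they go by the names of what they make. The two drawings of the reactant, `C[C@@H:5]1[C:7](=[O:4])[CH2:1][CH:6]=[C:9]1c1cccc([N+](=O)[O-])c1` and `C[C@H:5]1[C:7](=[O:4])[CH2:1][CH:6]=[C:9]1c1cccc([N+](=O)[O-])c1`, are mirror images, and either enantiomer can take either path. The Z-alkene path ends in `C=C/C(=C/C)c1cccc([N+](=O)[O-])c1`, the E-alkene path in `C=C/C(=C\C)c1cccc([N+](=O)[O-])c1`.

Three questions stay open. How far have the two breaking bonds come at each transition state? How high is each barrier? And in what do the two saddle points differ?

Take the Z-alkene path. In the optimised saddle point, C5-C7 at the Z-alkene transition state, 2.10 Å, and C1-C7, 2.13 Å, are about the same. But does a length say how far a bond has come? A second measure is needed, and bond orders are Wiberg bond orders in the IAO basis, at B3LYP-D3(BJ)/def2-SVP. By that measure, at the Z-alkene transition state, C1-C7 and C5-C7 are about equally far along, and the structure shows a synchronicity of 0.98 at the Z-alkene transition state. On average the two breaking bonds stand at 58% of their change in bond order at the Z-alkene transition state.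

The E-alkene path gets the same questions. Its saddle point has this geometry: C1-C7 at the E-alkene transition state, 2.28 Å, is longer than C5-C7, 2.02 Å. The calculation assigns it a synchronicity of 0.88 at the E-alkene transition state. On average the two breaking bonds stand at 60% of their change in bond order at the E-alkene transition state. Where do the two saddle points stand between reactant and products? The transition state is central in both paths.

Now the heights, and energies need a convention: what follows is electronic energy at ωB97M-V/def2-TZVP on geometries from B3LYP-D3(BJ)/def2-SVP in the gas phase wherever nothing else is named, with each barrier counted from the reactant at its lowest located minimum. Set side by side, going from the Z-alkene path to the E-alkene path raises the barrier in electronic energy above the reactant at its lowest located minimum at ωB97M-V/def2-TZVP//B3LYP-D3(BJ)/def2-SVP in the gas phase by 4.4 kcal/mol, from 55.3 kcal/mol to 59.7 kcal/mol. On these numbers, the Z-alkene path is favoured over the E-alkene path, of the paths computed.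

How far does the gap hang on the level of theory? The barrier in electronic energy above the reactant at its lowest located minimum at B3LYP-D3(BJ)/def2-SVP in the gas phase on the Z-alkene path, 53.4 kcal/mol, is lower than that on the E-alkene path, 57.5 kcal/mol. And what do the two end points come to? The reaction energy in electronic energy between the separate, relaxed molecules of the two sides at ωB97M-V/def2-TZVP//B3LYP-D3(BJ)/def2-SVP in the gas phase on the Z-alkene path, 24.9 kcal/mol, is lower than that on the E-alkene path, 26.2 kcal/mol.

That leaves the saddle points themselves, one quantity at a time. What of the bond to the methyl-bearing carbon? C5-C7 at the E-alkene transition state, 2.02 Å, is shorter than that bond at the Z-alkene transition state, 2.10 Å. What of the synchronicity? The synchronicity at the Z-alkene transition state, 0.98, is larger than that at the E-alkene transition state, 0.88. And the mean progress of the two breaking bonds? The mean share of their change in bond order that the two breaking bonds have made at the Z-alkene transition state, 58%, and that at the E-alkene transition state, 60%, are about the same. The bond to the ring methylene remains: C1-C7 at the Z-alkene transition state, 2.13 Å, is shorter than that bond at the E-alkene transition state, 2.28 Å.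

Does the C1-C7 distance at the transition state go along with the barrier in this pair?

In this pair the lower barrier in electronic energy above the reactant at its lowest located minimum at ωB97M-V/def2-TZVP//B3LYP-D3(BJ)/def2-SVP in the gas phase goes with the shorter C1-C7 distance at the transition state.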